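The question asks which bonds change in this rearrangement of an unsaturated aldehyde and how high its barrier is.

In `C/[CH:6]=[CH:7]/[CH2:3][CH2:1]/[CH:2]=[CH:9]/C=O>>C[C@H:6]([CH:7]=[CH2:3])[C@H:9](C=O)[CH:2]=[CH2:1]`, a methyl group sits on C6 and a formyl group on C9, and C3 and C1 are the two methylene carbons that link the two double bonds. The double bonds of the reactant are C6-C7 and C2-C9, both drawn trans, and the carbonyl of the formyl group is conjugated with C2-C9. Reading along the chain gives C6, C7, C3, C1, C2, C9: a stretch of six carbons with a double bond at each end, the skeleton of a Cope rearrangement. The reactant has no ring, and neither does the product.

Now the product. C6 carries the methyl group, a hydrogen, C7 and C9, while C9 carries the formyl group, a hydrogen, C2 and C6. Both carbons are drawn as stereocentres. C7 and C2 each bear a terminal double bond, ending in the methylene carbons C3 and C1.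

Setting the two structures side by side gives the bond changes. C6-C9 forms, joining the two carbons that bear the substituents. C3-C1 breaks, which parts the two methylene carbons. One bond forms and one breaks, and both double bonds move along the chain in the same step. In the calculation the reacting atoms form a ring of six atoms at the saddle point, and its shape is a chair.

No structure was relaxed in a solvent: each number there rests on single points at the gas-phase geometries and is set against the gas phase; energies are electronic, at B3LYP-D3(BJ)/def2-SVP, the barrier counted from the minimum at the reactant end of the path; 0.5 kcal/mol or less counts as about the same. The calculation finds a barrier of 32.5 kcal/mol in the gas phase for this step. In the product the formyl group stands on C9, a carbon with four single bonds. The conductor-like model raises the barrier by 0.4 kcal/mol in acetonitrile and raises it by 0.2 kcal/mol in toluene: both count as about the same as in the gas phase. C3 and C1 bear two hydrogens each on both sides of the reaction. SMD raises the barrier by 1.3 kcal/mol in acetonitrile and raises it by 1.4 kcal/mol in toluene. C6 keeps its methyl group throughout. For toluene SMD leaves the barrier 1.2 kcal/mol above the conductor-like model's, the larger of the two gaps between the models. The charges are IAO charges. The labelled atoms are, as drawn, the six chain carbons C6, C7, C3, C1, C2 and C9; at them C6-C9 forms, C3-C1 breaks, C7-C3 and C1-C2 each rise to a double bond, and C6-C7 and C2-C9 each drop to a single bond. Signs aside, the labelled atoms bear about as much charge at the transition state as at the reactant end of the path. In every 100 steps computed alike whose labelled atoms bear about as much charge, signs aside, at the transition state, acetonitrile in the conductor-like model lowers the barrier in 47, raises it in 18 and leaves it about the same in 35: this step belongs to the 35 with about the same barrier; in SMD acetonitrile raises this step's barrier.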